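`C[S@@+:4]([CH2-:3])[CH2:9][CH:5](c1ccoc1)c1ccoc1`

Sulfur S4 of the reactant carries a formal positive charge and three carbon substituents: a methyl group, the methylene carbon C3 with a formal negative charge, and the methylene carbon C9. Next to C9 stands C5, which bears a single hydrogen, H5, and two furan rings, each attached through a ring carbon beta to the ring oxygen. The reaction as drawn is `C[S@@+:4]([CH2-:3])[CH2:9][CH:5](c1ccoc1)c1ccoc1>>C[S:4][CH3:3].c1cc([C:5](c2ccoc2)=[CH2:9])co1`. As drawn, from left to right, this step is an alpha',beta elimination of a free sulfonium ylide over five centres, the ylide carbon taking the beta hydrogen, giving an alkene and a sulfide. C3 bears two hydrogens in the reactant, and S4 is its one neighbour other than hydrogen. H5 stands on C5, and C9 is the one atom between C5 and S4. The atoms C3, S4, C9, C5 and H5 therefore make up a chain of five atoms in the drawing, with C3 and H5 at its ends. The H5-C5 bond breaks and the H5-C3 bond forms, and at the sulfur the C9-S4 bond breaks. The sulfide product, `C[S:4][CH3:3]`, is dimethyl sulfide: C3 now bears three hydrogens as a new methyl group, and S4, formally neutral, has two carbon neighbours. C5-C9 rises to a double bond in the alkene `[CH2:9]=[C:5](c1ccoc1)c1ccoc1`, where C5 now bears the two furan rings and no hydrogen, and C9 is a terminal methylene carbon. In this class one molecule passes through the saddle point; level, geometries and harmonic frequencies: B3LYP-D3(BJ)/def2-SVP; an ideal gas, 298.15 K, 1 atm; barriers count from the reactant at its lowest located minimum. From electronic to Gibbs free energy a barrier adds three changes: zero-point energy, thermal enthalpy, and entropy times minus the temperature. On this step a correction of -1.8 kcal/mol links the electronic barrier, 7.3 kcal/mol, to the barrier in free energy, 5.5 kcal/mol. In the 62 steps counted for this class the median correction is -1.9 kcal/mol, four in five from -2.4 kcal/mol to -1.3 kcal/mol; this step's correction lies inside that range. The rule to carry over: electronic barrier less 1.9 kcal/mol gives the barrier in free energy, within 0.6 kcal/mol for at least four in five counted steps. What the median correction gives here, 5.4 kcal/mol, misses the computed 5.5 kcal/mol by 0.1 kcal/mol: inside the margin.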